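I read the groups off the drawing: `O=C[C:4]#[N+:8][S-:5].CC/[CH:9]=[CH:6]/C=O>>CC[C@@H:9]1[C:4](C=O)=[N:8][S:5][C@H:6]1C=O`. C4 carries a formyl group and is bound to N8. S5 bears the formal negative charge and N8 the formal positive one. On the other partner, C9 carries the ethyl group and C6 carries a second formyl group.

The step drawn here, read from left to right, is a 1,3-dipolar cycloaddition of a nitrile sulfide to an alkene.

I count two new bonds. C4-C9 forms. S5-C6 forms. C9-C6 drops to a single bond. C4-N8 is drawn triple on the left and double on the right. The product is a ring of five atoms.

Now I ask what the structures alone would promise. The forecaster reasoned that the aldehyde on each partner would lower that partner's orbitals. It expected neither frontier gap to be especially small. The forecaster concluded that the barrier should sit above that of a nitrile sulfide reacting with a plain alkene. It pictured an early transition state that would keep the cost down. The forecaster judged the nitrile sulfide a weakly bound dipole of high energy. It reasoned that turning a triple bond and a pi bond into two sigma bonds and a ring imine would release energy. It expected the lost conjugation between the alkene and its aldehyde to give part of that back, and it expected the new ring to do the same.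

I leave the reasoning there and fix my terms. Barriers are counted from the separated molecules; unless something else is named they are given in electronic energy, in the gas phase, at ωB97M-V/def2-TZVP//B3LYP-D3(BJ)/def2-SVP.

I start with the bare saddle point, and the calculation places it at a barrier of 4.0 kcal/mol in electronic energy above the separated molecules at ωB97M-V/def2-TZVP//B3LYP-D3(BJ)/def2-SVP in the gas phase. On the height of this climb, the blind forecast of 11.0 kcal/mol for the barrier in electronic energy above the separated molecules at ωB97M-V/def2-TZVP//B3LYP-D3(BJ)/def2-SVP in the gas phase was 7.0 kcal/mol too high.

That is one kind of energy, and I take the others in order. With zero-point energy I get a barrier of 5.0 kcal/mol in electronic energy with zero-point energy above the separated molecules at ωB97M-V/def2-TZVP//B3LYP-D3(BJ)/def2-SVP in the gas phase. Enthalpy comes next, and I note a barrier of 4.6 kcal/mol in enthalpy above the separated molecules at ωB97M-V/def2-TZVP//B3LYP-D3(BJ)/def2-SVP in the gas phase. I move on to free energy and reach a barrier of 17.5 kcal/mol in free energy (harmonic, 1 atm) above the separated molecules at ωB97M-V/def2-TZVP//B3LYP-D3(BJ)/def2-SVP in the gas phase. Then I treat the low modes and read a barrier of 18.3 kcal/mol in free energy (low modes after Grimme, 1 atm) above the separated molecules at ωB97M-V/def2-TZVP//B3LYP-D3(BJ)/def2-SVP in the gas phase.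

One choice remains. The standard state of a free energy for dissolved molecules is the reference concentration that every species is taken to have. I change it for the harmonic treatment and have a barrier of 15.6 kcal/mol in free energy (harmonic, 1 M) above the separated molecules at ωB97M-V/def2-TZVP//B3LYP-D3(BJ)/def2-SVP in the gas phase. The treatment of low modes now comes to a barrier of 16.4 kcal/mol in free energy (low modes after Grimme, 1 M) above the separated molecules at ωB97M-V/def2-TZVP//B3LYP-D3(BJ)/def2-SVP in the gas phase.

Where does the step lead? The path ends with a reaction energy of -49.6 kcal/mol in electronic energy between the minima at the two ends of the path at ωB97M-V/def2-TZVP//B3LYP-D3(BJ)/def2-SVP in the gas phase. The same two minima show a reaction energy of -37.8 kcal/mol in electronic energy between the minima at the two ends of the path at B3LYP-D3(BJ)/def2-SVP in the gas phase. The separated molecules give a reaction energy of -55.6 kcal/mol in electronic energy between the separate, relaxed molecules of the two sides at ωB97M-V/def2-TZVP//B3LYP-D3(BJ)/def2-SVP in the gas phase. The blind forecast of -42.0 kcal/mol for the reaction energy in electronic energy between the separate, relaxed molecules of the two sides at ωB97M-V/def2-TZVP//B3LYP-D3(BJ)/def2-SVP in the gas phase was 13.6 kcal/mol too high.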